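Which bonds have to be made and broken, and between which atoms, in this reaction: `[BH3-:7][NH3+:8].C[C:2](C)=[N:6]c1cccnc1>>[BH2:7][NH2:8].C[CH:2](C)[NH:6]c1cccnc1`?

As drawn, from left to right, this step is a transfer of two hydrogens from an amine borane to an imine.

Two bonds have to be made, H7-C2 and H8-N6, and two have to be broken, B7-H7 and H8-N8. H7 passes from B7 to C2, and H8 passes from N8 to N6. Look at the amine borane `[BH3-:7][NH3+:8]`: B7 carries three hydrogens and a formal negative charge, and N8 carries three hydrogens and a formal positive charge. In the imine `C[C:2](C)=[N:6]c1cccnc1`, C2 bears two methyl groups and is double-bonded to N6. N6 bears a six-membered pyridine ring, attached through a ring carbon once removed from the ring nitrogen. C2-N6 drops to a single bond. In the product `C[CH:2](C)[NH:6]c1cccnc1`, C2 holds the former H7 and its two methyl groups, and N6 holds the former H8 and the pyridine ring. The other product, `[BH2:7][NH2:8]`, is drawn without formal charges, with two hydrogens on B7 and two on N8.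

All barriers rest on electronic energies from B3LYP-D3(BJ)/def2-SVP; no structure was relaxed in a solvent model: each such model acts on the gas-phase geometries as they are; as its zero a barrier has the separated molecules. This step's barrier stands at 5.6 kcal/mol in the gas phase and at 16.5 kcal/mol in a conductor-like polarizable continuum model of acetonitrile: the change of medium shifts the barrier by +10.9 kcal/mol. With 117 steps of this class counted, eight of ten shifts lie from +6.9 kcal/mol to +11.1 kcal/mol, around a median of +9.4 kcal/mol; this step is one of the counted; it lies within that span. For a further step that belongs to this class, to get the barrier in the conductor-like model of acetonitrile, add 9.4 kcal/mol to the one in the gas phase; the margin on that is 2.5 kcal/mol (so far does the span reach from its median); such a margin leaves the continuum model's own error aside. On the present step 5.6 kcal/mol plus 9.4 kcal/mol comes out at 15.0 kcal/mol; the barrier computed in the conductor-like model of acetonitrile is 16.5 kcal/mol, and that leaves 1.5 kcal/mol, inside the margin; the barrier in the gas phase, left as it is, lies 10.9 kcal/mol from the value computed in the conductor-like model of acetonitrile.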